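`[H]/N=[C:5](\[N:3]=C)[NH:2][C:9]#N`

The bonds to be made and broken carry the labels N2, N3, C5 and C9 in this reaction: `[H]/N=[C:5](\[N:3]=C)[NH:2][C:9]#N>>C=[N:3][C:9]#N.N=[C:5]=[NH:2]`. The bonds that change in this step: a carbon-nitrogen bond forms, two carbon-nitrogen bonds break and a carbon-nitrogen single bond becomes a double bond; the members of its class, steps that start from one molecule, drawn from a public data set and recomputed here, share this pattern. In the steps of one class the same bonds change and the same ones share an atom; the members have at most 10 non-hydrogen atoms.

What is the reactant? It is an open chain with no ring, built round C5. This carbon carries three nitrogens: N2, N3 and an imine nitrogen with one hydrogen, joined to C5 by a double bond. N3 is joined to C5 by a single bond and carries a methylene end through a double bond. N2 bears one hydrogen and links C5 to C9, the carbon of the cyano group.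

Which partners change? The cyano group passes from one nitrogen to the other: N2-C9 breaks and N3-C9 forms. C5-N3 breaks in the same step, and the chain comes apart into two molecules. At the saddle point the reacting atoms N2, C5, N3 and C9 form a ring.

What comes out? One product is an imine whose nitrogen N3 now bears the cyano group beside its methylene end. The other is a carbodiimide: N2-C5 rises to a double bond, C5 now bears two double bonds to nitrogen, and N2 bears its hydrogen and C5 alone.

Gas phase, electronic energies, barriers from the minimum at the reactant end of the path; the geometries come from B3LYP-D3(BJ)/def2-SVP. From B3LYP/def2-SVP to B3LYP-D3(BJ)/def2-SVP this step's barrier goes from 58.2 kcal/mol to 57.9 kcal/mol: by -0.3 kcal/mol. In its class, 162 steps computed alike, the same change comes to -0.7 kcal/mol in the median and to between -1.6 kcal/mol and +0.2 kcal/mol in eight of ten: this step lies inside that span. The class moves by -0.7 kcal/mol in the median, by less than its allowance; on a single step the median may help or not; the barrier at B3LYP-D3(BJ)/def2-SVP of a next step computed alike is estimated by its barrier at B3LYP/def2-SVP with the class's median added, give or take 0.9 kcal/mol: of the steps counted, eight of ten or more bear that out. This step's own barriers, 58.2 kcal/mol at B3LYP/def2-SVP and 57.9 kcal/mol at B3LYP-D3(BJ)/def2-SVP, differ by 0.3 kcal/mol; once the median is added the distance is 0.4 kcal/mol (the sum: 57.5 kcal/mol): within the allowance; on this step the median added makes the miss larger, not smaller. This step belongs to the 162 steps counted.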